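`CO[C:6]1=[C:5](C)[CH2:2][S:9](=O)(=O)[CH2:4]1>>CO[C:6]([C:5](C)=[CH2:2])=[CH2:4].O=[S:9]=O`

`CCC[C:6]1=[C:5](C)[CH2:2][S:9](=O)(=O)[CH2:4]1>>CCC[C:6]([C:5](C)=[CH2:2])=[CH2:4].O=[S:9]=O`

Read from left to right, both reactions drawn here are of one class: each is a cheletropic loss of sulfur dioxide from a 3-sulfolene to a diene.

The same five-membered ring carries both reactions, the methoxy member and the propyl member alike: four carbons and one sulfur, with two oxygens on the sulfur. Going round the ring from S9, there is the methylene carbon C2, then C5, which bears a methyl group, then C6, joined to C5 by the ring's double bond, then the methylene carbon C4, which is bonded to S9. In both members C2-S9 breaks and C4-S9 breaks, and no new bond forms between atoms that were apart. Within the carbon chain, C5-C6 drops to a single bond, while C2-C5 and C6-C4 each rise to a double bond. The products are sulfur dioxide, made up of S9 and its two oxygens, and an open-chain diene with C2 and C4 as its methylene ends. The one change between the members is the group on C6: a methoxy group, attached through its oxygen, in the methoxy member, and a straight propyl chain, attached through its end carbon, in the propyl member. C6 has no bond to S9; it sits next to C4, which loses its bond to S9.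

No lower barrier is named where the two lie within 1.0 kcal/mol; the kind of energy and the medium stay the same throughout: electronic energy, in the gas phase; for either member a barrier is the height above the reactant at its lowest located minimum; the geometries come from B3LYP-D3(BJ)/def2-SVP for both levels.

At B3LYP-D3(BJ)/def2-SVP, the methoxy member has a barrier of 17.9 kcal/mol and the propyl member one of 22.1 kcal/mol; the methoxy member's is the lower by 4.2 kcal/mol.

At B3LYP-D3(BJ)/def2-TZVP the calculation gives 23.3 kcal/mol for the methoxy member and 27.0 kcal/mol for the propyl member; the gap is 3.7 kcal/mol, and the lower barrier is the methoxy member's.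

From B3LYP-D3(BJ)/def2-SVP to B3LYP-D3(BJ)/def2-TZVP the methoxy member's barrier moves by +5.4 kcal/mol and the propyl member's by +4.9 kcal/mol; taken as the propyl member's barrier less the methoxy member's, the gap is +4.2 kcal/mol at B3LYP-D3(BJ)/def2-SVP and +3.7 kcal/mol at B3LYP-D3(BJ)/def2-TZVP, a move of 0.5 kcal/mol.

Over 397 counted pairs, made of 293 reactions of this class, the same change of level moves a barrier by 5.1 kcal/mol in the median and a pair's gap by 0.5 kcal/mol, sizes without sign; eight of ten gaps move by 1.2 kcal/mol or less; the order that is called at B3LYP-D3(BJ)/def2-SVP, in 225 pairs, stands at B3LYP-D3(BJ)/def2-TZVP in 183, is turned round in none and is too close to call in 42; the count takes in this pair too.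

Turning to a further pair of the class, take the gap at B3LYP-D3(BJ)/def2-SVP as the estimate of the gap at B3LYP-D3(BJ)/def2-TZVP, usually to within 1.2 kcal/mol; a single barrier is another matter: its median move, 5.1 kcal/mol, is at least twice the gap's, 0.5 kcal/mol; what is counted is what the change of level does to a pair's gap, not the error of either level.

Worked on this pair: a move of 0.5 kcal/mol, within the allowance of 1.2 kcal/mol; and the order stands: the lower barrier is the methoxy member's at B3LYP-D3(BJ)/def2-SVP and at B3LYP-D3(BJ)/def2-TZVP.

How often such an estimate holds was counted on some computed cases of the class; for further cases it may hold less often.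

The barriers are better taken from ωB97M-V/def2-TZVP, which on the same geometries gives 31.4 kcal/mol for the methoxy member and 35.5 kcal/mol for the propyl member.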